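Look at the reactant `C#CCC(C)C` before anything else, and take the labels from `C[CH:6]([CH3:9])[CH2:1][C:5]#[CH:2]`. What sits where? C2 is the terminal carbon of the alkyne and carries one hydrogen. C5 is the inner alkyne carbon, and it is bonded to the methylene carbon C1. C1 is bonded to C6, a carbon that holds one hydrogen and two methyl groups. One of those methyl groups is C9, and H9 is one of its hydrogens.

Now look at the products, propene `[CH2:9]=[CH:6]C` and allene `[CH2:2]=[C:5]=[CH2:1]`. Which bonds must change to get there? C2-H9 forms, C9-H9 breaks, and C6-C1 breaks. On the propene side, C6-C9 rises to a double bond. On the allene side, C1-C5 rises to a double bond and C5-C2 drops to a double bond. Count the atoms involved: C2, H9, C9, C6, C1 and C5. At the saddle point these reacting atoms form a ring of six.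

That is the step as the drawings give it. The geometries, the saddle point and the minima on both sides, were optimised at B3LYP-D3(BJ)/def2-SVP; each other level is a single point on those geometries. So here are the questions for you. How high is the barrier at the level of the geometries? How does the number move when the level changes? And what does the reaction energy do along the way?

A convention comes before any energy: unless something else is named, an energy here is an electronic energy at B3LYP-D3(BJ)/def2-SVP in the gas phase, and a barrier is counted from the minimum at the reactant end of the path.

Start with the geometries' own level, where the calculation gives a 55.2 kcal/mol barrier in electronic energy above the minimum at the reactant end of the path at B3LYP-D3(BJ)/def2-SVP in the gas phase. For the two ends of the path it gives a reaction energy in electronic energy between the minima at the two ends of the path at B3LYP-D3(BJ)/def2-SVP in the gas phase that comes to 20.9 kcal/mol.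

Which level is next by name? The one with the same name minus the dispersion term, for which the calculation gives a 56.4 kcal/mol barrier in electronic energy above the minimum at the reactant end of the path at B3LYP/def2-SVP//B3LYP-D3(BJ)/def2-SVP in the gas phase. As for the shift, in electronic energy in the gas phase, the change from B3LYP-D3(BJ)/def2-SVP to B3LYP/def2-SVP//B3LYP-D3(BJ)/def2-SVP raises the barrier, counted from the minimum at the reactant end of the path, by 1.1 kcal/mol. The calculation also gives a reaction energy in electronic energy between the minima at the two ends of the path at B3LYP/def2-SVP//B3LYP-D3(BJ)/def2-SVP in the gas phase that comes to 18.5 kcal/mol.

Then comes the third level, where the calculation gives a 61.9 kcal/mol barrier in electronic energy above the minimum at the reactant end of the path at M06-2X/def2-TZVP//B3LYP-D3(BJ)/def2-SVP in the gas phase. Alongside it stands a reaction energy in electronic energy between the minima at the two ends of the path at M06-2X/def2-TZVP//B3LYP-D3(BJ)/def2-SVP in the gas phase that comes to 23.6 kcal/mol. And the shift of the barrier? By the calculation, in electronic energy in the gas phase, the change from B3LYP-D3(BJ)/def2-SVP to M06-2X/def2-TZVP//B3LYP-D3(BJ)/def2-SVP raises the barrier, counted from the minimum at the reactant end of the path, by 6.7 kcal/mol.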